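How high is the barrier of this step, and from where do we count it?

Take it slowly, and begin with the drawing: `CC[N+:5](=[CH2:9])[O-:4].C/[CH:8]=[CH:3]/CO>>CC[N:5]1[CH2:9][C@@H:3](CO)[C@H:8](C)[O:4]1`. On the left, N5 carries an ethyl group and a formal positive charge. O4 sits on N5 as the negative end, and C9 is an unsubstituted methylene end. In the other partner, a trans double bond joins C8, which bears a methyl group, to C3, which bears a hydroxymethyl group. On the right, C9-C3 and O4-C8 are new bonds, and they close a ring of five atoms.

As drawn, from left to right, this step is a 1,3-dipolar cycloaddition of a nitrone to an alkene.

Before any calculation, what might one say from these structures? The forecaster reasoned that neither group on the alkene would activate it. It reasoned that both alkene carbons would have to pyramidalize on the way to the saddle point, and that this should cost energy. For the overall change, the forecaster reasoned that trading two pi bonds for two sigma bonds should release energy. It expected the weak ring holding nitrogen and oxygen to temper that release.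

Now for the barrier itself. First we fix our terms: unless the sentence names something else, read every energy as electronic energy at ωB97M-V/def2-TZVP on geometries from B3LYP-D3(BJ)/def2-SVP in the gas phase and every barrier as measured from the separated molecules. For the endo saddle point, the calculation gives a barrier of 15.5 kcal/mol in electronic energy above the separated molecules at ωB97M-V/def2-TZVP//B3LYP-D3(BJ)/def2-SVP in the gas phase. The blind forecast of 16.0 kcal/mol for the barrier in electronic energy above the separated molecules at ωB97M-V/def2-TZVP//B3LYP-D3(BJ)/def2-SVP in the gas phase turned out 0.5 kcal/mol too high, which counts as a hit.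

What changes if we start somewhere else? A second zero gives a barrier of 24.0 kcal/mol in electronic energy above the complex of the two partners at ωB97M-V/def2-TZVP//B3LYP-D3(BJ)/def2-SVP in the gas phase. Counted from the complex of the two partners the barrier in electronic energy at B3LYP-D3(BJ)/def2-SVP in the gas phase is 11.6 kcal/mol higher than counted from the separated molecules. One caution: in a basis of this size each partner borrows the other's basis functions once the two are close, which lowers the complex and the transition state by a few kcal/mol against the separated molecules (basis-set superposition).

Next, keep the structures and change the method. With the saddle point and the minima on both sides kept as optimised at B3LYP-D3(BJ)/def2-SVP, the barrier in electronic energy above the separated molecules in the gas phase comes to 9.3 kcal/mol at B3LYP-D3(BJ)/def2-SVP, 15.5 kcal/mol at B3LYP-D3(BJ)/def2-TZVP, 11.9 kcal/mol at ωB97X-D/def2-SVP, 17.7 kcal/mol at ωB97X-D/def2-TZVP and 15.5 kcal/mol at ωB97M-V/def2-TZVP. Taken one at a time, in electronic energy in the gas phase, the change from B3LYP-D3(BJ)/def2-SVP to ωB97X-D/def2-SVP//B3LYP-D3(BJ)/def2-SVP raises the barrier, counted from the separated molecules, by 2.6 kcal/mol. Next, in electronic energy in the gas phase, the change from B3LYP-D3(BJ)/def2-SVP to B3LYP-D3(BJ)/def2-TZVP//B3LYP-D3(BJ)/def2-SVP raises the barrier, counted from the separated molecules, by 6.2 kcal/mol. Last, in electronic energy in the gas phase, the change from B3LYP-D3(BJ)/def2-SVP to ωB97X-D/def2-TZVP//B3LYP-D3(BJ)/def2-SVP raises the barrier, counted from the separated molecules, by 8.4 kcal/mol.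

Where does the step lead? The path ends with a -26.2 kcal/mol reaction energy in electronic energy between the minima at the two ends of the path at ωB97M-V/def2-TZVP//B3LYP-D3(BJ)/def2-SVP in the gas phase. The geometry's own level gives a -19.9 kcal/mol reaction energy in electronic energy between the minima at the two ends of the path at B3LYP-D3(BJ)/def2-SVP in the gas phase. The two sides show a -39.0 kcal/mol reaction energy in electronic energy between the separate, relaxed molecules of the two sides at ωB97M-V/def2-TZVP//B3LYP-D3(BJ)/def2-SVP in the gas phase. The blind forecast of -30.0 kcal/mol for the reaction energy in electronic energy between the separate, relaxed molecules of the two sides at ωB97M-V/def2-TZVP//B3LYP-D3(BJ)/def2-SVP in the gas phase turned out 9.0 kcal/mol too high.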